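The reactant side as drawn is an acrylic acid whose alkene carbon also carries a quaternary carbon, and that carbon bears a methyl group, a vinyl group and a primary amino group. The labelled reaction is `C=C([C:8](O)=[O:4])[C:2](C)([CH:9]=C)[NH2:3]>>[H]/[N:3]=[C:2](\C)C(=C)[C:8](O)([OH:4])[CH:9]=C`. Two bonds form, C8-C9 and O4-H3, and two bonds break, C2-C9 and N3-H3; the product as drawn is an imine joined through an alkene carbon to a carbon with two hydroxyl groups and the vinyl group.

In the order reactant end of the path, transition state, product end, the bonds that change have these Wiberg orders (IAO basis, at B3LYP-D3(BJ)/def2-SVP): C8-C9 0.00, 0.32, 0.96; O4-H3 0.03, 0.16, 0.74; C2-C9 0.97, 0.12, 0.00; N3-H3 0.90, 0.73, 0.13; C2-N3 1.00, 1.55, 1.85; C8-O4 1.74, 1.46, 0.98.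

C2-C9 ties the vinyl group to the quaternary carbon, and O4-H3 joins the amino hydrogen to the carbonyl oxygen of the acid; in the calculation, of the bonds that form or break, C2-C9, which breaks, has come furthest at the transition state, 88% of its change in bond order, and O4-H3, which forms, least, 19%. The reacting atoms form a ring of six atoms at the transition state. In the mode that belongs to the single imaginary frequency of 400i cm-1 at the transition state, C8-C9 has the largest share of the stretching of the four forming and breaking bonds: 50%.

Again reactant end, transition state, product end of the path: the named atoms' IAO charges, at B3LYP-D3(BJ)/def2-SVP, in e: C9 -0.13, -0.30, -0.13; C2 0.14, 0.27, 0.20; N3 -0.56, -0.36, -0.42; H3 0.25, 0.30, 0.33; O4 -0.46, -0.56, -0.56; C8 0.51, 0.49, 0.41.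

C9 is the inner carbon of the vinyl group, the one attached to the quaternary carbon on the reactant side and to the former acid carbon on the product side. The computed charges show that C9 is more negative at the transition state than at either end of the path: by 0.17 e than at the reactant end, by 0.17 e than at the product end. N3 is the nitrogen of the amino group, drawn with two hydrogens in the reactant and as the imine nitrogen with one hydrogen in the product; among the named atoms N3 has become more positive by 0.20 e on the way to the transition state, more than any other.

The Wiberg orders of an atom's own changing bonds, summed at the reactant end of the path, then at the transition state, then at the product end: C9 (C8-C9 and C2-C9): 0.97, 0.44, 0.96, with its lowest value at the transition state; N3 (N3-H3 and C2-N3): 1.90, 2.28, 1.98, with its highest value at the transition state.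

Lowest at the transition state, by 0.10 or more against both ends, in 95, neither lowest nor highest by that much in 5, highest in 0: that is how the sum of the orders of an atom's changing bonds stands in every 100 named atoms, in the steps computed for this set as this one was, that have two or more such bonds and are more negative at the transition state than at either end of the path; C9 is among the 95 with the lowest sum at the transition state.

For this transfer of the vinyl group and of H3, the calculation gives a barrier in electronic energy above the minimum at the reactant end of the path at ωB97M-V/def2-TZVP//B3LYP-D3(BJ)/def2-SVP in the gas phase that comes to 70.4 kcal/mol.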